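The forecaster could see the structures, the bonds that change, the level and the medium, and no number of the calculation. The reaction is `[H]/N=C\[CH:6]([NH2:9])[C:4]1(C)[CH2:8][CH2:5]1>>[H]/N=C\[CH:6]=[N:9]/[H].C[C:4]([CH3:8])=[CH2:5]`. In the reactant, C6 carries the amino nitrogen N9, the imine carbon and the ring carbon C4. C4 bears a methyl group and closes a three-membered ring with C8 and C5. The products are a diimine and methylpropene. The new bond C8-H9 forms; H9-N9, C4-C6 and C8-C5 break; C6-N9 and C4-C5 each rise to a double bond. At the transition state the reacting atoms H9, N9, C6, C4, C5 and C8 form a ring of six atoms.

The forecaster reasoned that this retro-ene type fragmentation would have to pay for a hydrogen shift and two bond cleavages. The forecaster argued that opening the three-membered ring should repay part of that cost, and that conjugation of the new C6-N9 double bond with the imine on C6 would repay more. The forecaster concluded that the barrier should lie below that of an ordinary retro-ene reaction. The energy released on ring opening should also place the transition state centrally between reactant and product. At that point C4-C6 should be clearly stretched yet still unbroken. The forecaster reasoned that C8-C5 need only lengthen from an already weakened ring bond, so it would stay the shorter of the two.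

The geometry comes next. The optimised saddle point has a single imaginary frequency of 1515i cm-1. Of the stretching of the four forming and breaking bonds in the imaginary mode, H9-N9 makes up 55%; of the stretching of the four forming and breaking bonds in the imaginary mode, C8-H9 makes up 44%. Of the stretching of the four forming and breaking bonds in the imaginary mode, C4-C6 makes up 1%; of the stretching of the four forming and breaking bonds in the imaginary mode, C8-C5 makes up 0%. For the migrating hydrogen, the path begins with H9-N9 at 1.02 Å at the reactant end of the path. The saddle point has H9-N9 at 1.37 Å at the transition state and C8-H9 at 1.33 Å, and the product side shows C8-H9 at 1.10 Å at the product end of the path.

The bond joining the two fragments is the next to examine. The path begins with C4-C6 at 1.53 Å at the reactant end of the path, and the saddle point has C4-C6 at 1.78 Å at the transition state. The forecast of 2.15 Å for C4-C6 came out 0.37 Å too long.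

The ring bond comes next. Its path begins with C8-C5 at 1.51 Å at the reactant end of the path and reaches C8-C5 at 2.26 Å at the transition state. The forecast of 2.02 Å for C8-C5 came out 0.24 Å too short.

How far has each change come at the saddle point? For this question, bond orders are Wiberg bond orders in the IAO basis and charges are IAO charges. The hydrogen in transit shows a bond order of 0.51 for C8-H9 at the transition state and a bond order of 0.42 for H9-N9. The bond joining the fragments and the ring bond show a bond order of 0.65 for C4-C6 and a bond order of 0.36 for C8-C5. The remaining pair shows a bond order of 1.25 for C6-N9 and a bond order of 1.32 for C4-C5. C8-H9 has covered 55% of the way to its product bond order, and H9-N9 has covered 56% of the way to its product bond order. C4-C6 has covered 33% of the way to its product bond order, while C8-C5 has covered 64% of the way to its product bond order. Along the path C8-C5 changes before C4-C6, and the path has a single stage. At the carbon that takes up H9, the calculation has -0.28 e on C8 at the reactant end of the path and then -0.36 e on C8 at the transition state. H9 itself carries 0.24 e on H9 at the reactant end of the path and then 0.18 e on H9 at the transition state. On average the four forming and breaking bonds stand at 52% of their change in bond order, with a synchronicity of 0.88 at the transition state. The blind forecast that the transition state would be central holds: the transition state is central.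

The height of the saddle point remains. Energies are given in electronic energy at B3LYP-D3(BJ)/def2-SVP in the gas phase, unless something else is named, and a barrier is counted from the minimum at the reactant end of the path. One evaluation of the same geometries yields a 90.9 kcal/mol barrier in electronic energy above the minimum at the reactant end of the path at M06-2X/def2-TZVP//B3LYP-D3(BJ)/def2-SVP in the gas phase. A second evaluation yields a 90.3 kcal/mol barrier in electronic energy above the minimum at the reactant end of the path at ωB97M-V/def2-TZVP//B3LYP-D3(BJ)/def2-SVP in the gas phase. The reference figure is an 80.2 kcal/mol barrier in electronic energy above the minimum at the reactant end of the path at B3LYP-D3(BJ)/def2-SVP in the gas phase. The blind forecast of 38.0 kcal/mol for the barrier in electronic energy above the minimum at the reactant end of the path at B3LYP-D3(BJ)/def2-SVP in the gas phase came out 42.2 kcal/mol too low.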